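Let us start with what the forecaster has in hand: two structures and the bonds that change, and no number from any calculation. On the board we have `CC(C)(C)[N+:5](=[CH2:2])[O-:4].FC(F)(F)OC[C:7]#[CH:6]>>CC(C)(C)[N:5]1[CH2:2][CH:6]=[C:7](COC(F)(F)F)[O:4]1`. The step drawn here, read from left to right, is a 1,3-dipolar cycloaddition of a nitrone to an alkyne. Partner A is `[CH2:2]=[N+:5]([O-:4])C(C)(C)C`, which bears C2, O4 and N5, and partner B is `[CH:6]#[C:7]COC(F)(F)F`, which bears C6 and C7.

Let us read the drawing slowly. C2 is the methylene carbon of partner A, joined by a double bond to N5, and N5 also carries O4 and the tert-butyl group. C6 is the terminal carbon of the triple bond in partner B, and C7 carries the methylene group with the trifluoromethoxy oxygen on it. C2-C6 and O4-C7 form in the same step. They close a ring of five atoms: C2, C6, C7, O4 and N5. C2-N5 drops to a single bond, and C6-C7 drops from a triple to a double bond.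

Now we follow the forecaster. The forecaster reasoned that the tert-butyl group would leave the frontier orbitals roughly those of a plain aliphatic nitrone. It judged that the alkyne would be unactivated apart from a weak inductive pull of the trifluoromethoxy oxygen. It reasoned that such an alkyne should give a barrier somewhat above that of an activated alkene. The forecaster expected C2-C6 to gain from good overlap between two carbons at the terminal position. It expected O4-C7 to stay the longer contact, with the electronegative and less extended oxygen orbital reaching for the internal carbon. The forecaster argued that both distances would stay well beyond their final single-bond values and that the alkyne would have only begun to bend. It concluded that the transition state would be early in a strongly exothermic step.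

Now we turn to the calculation, which locates a saddle point with a single imaginary frequency of 394i cm-1, and along the path the bonds change in one stage. The optimised structure has C2-C6 at 2.11 Å at the transition state, and the path ends with C2-C6 at 1.51 Å at the product end of the path. The blind forecast of 2.20 Å for C2-C6 at the transition state turned out 0.09 Å too long, which counts as a hit. On the oxygen side we find O4-C7 at 2.17 Å, and the path ends with O4-C7 at 1.36 Å at the product end of the path. The blind forecast of 2.50 Å for O4-C7 at the transition state turned out 0.33 Å too long.

Let us watch the atoms move across the saddle. C2-C6 makes up 71% of the stretching of the two forming bonds in the imaginary mode, and O4-C7 makes up 29% of the stretching of the two forming bonds in the imaginary mode.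

We need one convention at this point: by bond order is meant the Wiberg bond order in the IAO basis, by charge the IAO charge, at B3LYP-D3(BJ)/def2-SVP. The two new contacts carry a C2-C6 bond order of 0.39 at the transition state and an O4-C7 bond order of 0.28. The old skeleton stands at a C2-N5 bond order of 1.39, a C6-C7 bond order of 2.47 and an N5-O4 bond order of 1.24. How far has the step come at this point? C2-C6 stands at 37% of its change in bond order, and O4-C7 stands at 26% of its change in bond order. The two forming bonds have made 32% of their change in bond order on average, with a synchronicity of 0.82 at the transition state. The blind forecast that the transition state would be early holds: the transition state is early.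

Which way does charge travel between the partners? Partner A has given up 0.05 e of charge at the transition state, and partner B has taken up 0.05 e of charge at the transition state.

That brings us to the energies, and here the level is ωB97M-V/def2-TZVP//B3LYP-D3(BJ)/def2-SVP in the gas phase, energies are told in enthalpy and a barrier is measured from the complex of the two partners, save where something else is named. We begin with the price of bending the partners and what they pay back in contact. The 11.5 kcal/mol of electronic energy to distort partner A, the 9.6 kcal/mol of electronic energy to distort partner B and the electronic interaction energy of -17.4 kcal/mol between them add up to the barrier of 3.7 kcal/mol in electronic energy above the separated molecules at B3LYP-D3(BJ)/def2-SVP in the gas phase. Over the whole step the calculation arrives at a reaction energy of -43.8 kcal/mol at ωB97M-V/def2-TZVP//B3LYP-D3(BJ)/def2-SVP in the gas phase, in enthalpy, between the minima at the two ends of the path. Last comes the climb itself, computed as a barrier of 15.1 kcal/mol at ωB97M-V/def2-TZVP//B3LYP-D3(BJ)/def2-SVP in the gas phase, in enthalpy, above the complex of the two partners. The blind forecast of 18.0 kcal/mol for the barrier in enthalpy above the complex of the two partners at ωB97M-V/def2-TZVP//B3LYP-D3(BJ)/def2-SVP in the gas phase turned out 2.9 kcal/mol too high.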